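`O=[N+]([O-])c1ccc([C:2]2=[CH:4][C@H:7]3O[C@@H:9]2[CH:8]=[CH:5]3)cc1`

Start with what the drawing can settle. C2 carries a nitrophenyl group and shares a double bond with C4. C9 stands next to C2 as a bridgehead, holding a hydrogen, the bridging oxygen and C8. C7 stands next to C4 as the other bridgehead, holding a hydrogen, that same oxygen and C5. C5 and C8 each carry one hydrogen and share a double bond. The nitrophenyl group is the only substituent on the skeleton. What change does the step make to these atoms? Here it is as drawn: `O=[N+]([O-])c1ccc([C:2]2=[CH:4][C@H:7]3O[C@@H:9]2[CH:8]=[CH:5]3)cc1>>O=[N+]([O-])c1ccc(-[c:2]2[cH:4][cH:7]o[cH:9]2)cc1.[CH:5]#[CH:8]`.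

As drawn, from left to right, this step is a retro-Diels-Alder loss of an alkyne from a 7-oxanorbornadiene to a furan. Two bonds break, C7-C5 and C9-C8. C5 and C8 leave as the alkyne, and the oxygen stays in the new ring with C2, C4, C7 and C9, with the nitrophenyl group still on C2.

That much is drawing. What has to be known beyond it? How high is the saddle point above the reactant, and how far does that number differ from one level of theory to another? The saddle point and the minima on both sides were optimised at B3LYP-D3(BJ)/def2-SVP, and every other level here is a single point on those geometries. A sceptic asks for the terms of any number before the number itself. Energies are given in electronic energy at B3LYP-D3(BJ)/def2-SVP in the gas phase, unless something else is named, and a barrier is counted from the reactant at its lowest located minimum.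

What, then, does a change of level do? Begin with a change of basis set alone: going from B3LYP-D3(BJ)/def2-SVP to B3LYP-D3(BJ)/6-31G(d)//B3LYP-D3(BJ)/def2-SVP, in electronic energy in the gas phase, raises the barrier, counted from the reactant at its lowest located minimum, by 2.0 kcal/mol. Now a different name for the method, with a different basis set as well: going from B3LYP-D3(BJ)/def2-SVP to ωB97M-V/def2-TZVP//B3LYP-D3(BJ)/def2-SVP, in electronic energy in the gas phase, raises the barrier, counted from the reactant at its lowest located minimum, by 4.8 kcal/mol. One further level remains to be checked: going from B3LYP-D3(BJ)/def2-SVP to ωB97X-D/6-311+G(d,p)//B3LYP-D3(BJ)/def2-SVP, in electronic energy in the gas phase, raises the barrier, counted from the reactant at its lowest located minimum, by 5.8 kcal/mol.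

A shift says nothing until the barriers stand beside it, so what are they? The starting value is a 36.7 kcal/mol barrier in electronic energy above the reactant at its lowest located minimum at B3LYP-D3(BJ)/def2-SVP in the gas phase. In the same order of levels, next comes a 38.7 kcal/mol barrier in electronic energy above the reactant at its lowest located minimum at B3LYP-D3(BJ)/6-31G(d)//B3LYP-D3(BJ)/def2-SVP in the gas phase. Then the calculation arrives at a 41.5 kcal/mol barrier in electronic energy above the reactant at its lowest located minimum at ωB97M-V/def2-TZVP//B3LYP-D3(BJ)/def2-SVP in the gas phase. The last of the four is a 42.5 kcal/mol barrier in electronic energy above the reactant at its lowest located minimum at ωB97X-D/6-311+G(d,p)//B3LYP-D3(BJ)/def2-SVP in the gas phase.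

One question is still open: what lies between the reactant and the two products, the furan and the alkyne, once they stand apart? The starting level gives a 15.1 kcal/mol reaction energy in electronic energy between the separate, relaxed molecules of the two sides at B3LYP-D3(BJ)/def2-SVP in the gas phase. Next comes an 18.5 kcal/mol reaction energy in electronic energy between the separate, relaxed molecules of the two sides at B3LYP-D3(BJ)/6-31G(d)//B3LYP-D3(BJ)/def2-SVP in the gas phase. After that stands a 16.2 kcal/mol reaction energy in electronic energy between the separate, relaxed molecules of the two sides at ωB97M-V/def2-TZVP//B3LYP-D3(BJ)/def2-SVP in the gas phase. The last of the four is a 16.4 kcal/mol reaction energy in electronic energy between the separate, relaxed molecules of the two sides at ωB97X-D/6-311+G(d,p)//B3LYP-D3(BJ)/def2-SVP in the gas phase.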